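Look at the two molecules as drawn, and begin with what sits on the atoms that react. The azide is `Fc1c(F)c(F)c([N:4]=[N+:7]=[N-:2])c(F)c1F`: a chain of three nitrogens, N4, N7 and N2. N4 is joined directly to a ring of six carbons that carries five fluorine atoms. Count them: two on the carbons next to the one holding N4, two on the carbons beyond those, and one on the carbon opposite. N7, in the middle of the chain, has a formal positive charge, and N2, at the far end, has a formal negative charge. Now the partner, `NC(=O)[CH:3]=[CH2:8]`. Its carbon-carbon double bond runs between C3 and C8. C3 bears the amide group, a carbonyl with an amino group on it, and C8 is a methylene end with only its two hydrogens.

Which atom pairs up with which? Read it off the product, `NC(=O)[C@@H:3]1[N:4](c2c(F)c(F)c(F)c(F)c2F)[N:7]=[N:2][CH2:8]1`. It holds a ring of five atoms, and you can walk round it: C3, N4, N7, N2, C8, and back to C3. N4 still holds the fluorinated ring and is now bonded to C3, the carbon with the amide group. N2 is bonded to C8, the methylene carbon. So two bonds form, N4-C3 and N2-C8. N4-N7 drops to a single bond, and C3-C8 drops to a single bond.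

The step drawn here, read from left to right, is a 1,3-dipolar cycloaddition of an azide to an alkene.

What do the drawings leave open? Where along the path does the transition state lie? How high is the barrier? And do N4-C3 and N2-C8 change together or one after the other?

To follow the new bonds, you need distances and bond orders. Throughout, by bond order is meant the Wiberg bond order in the IAO basis. For the energies, barriers are counted from the complex of the two partners; unless something else is named they are given in electronic energy, in the gas phase, at B3LYP-D3(BJ)/def2-SVP.

Start with the two pairs of atoms that meet in the new bonds, N4 with C3 and N2 with C8. 2% into the stretch of the path in which the bonds change, the electronic energy at B3LYP-D3(BJ)/def2-SVP in the gas phase stands at 7.5 kcal/mol above the complex of the two partners; N4-C3 is 2.57 Å long (bond order 0.05), N2-C8 is 2.54 Å long (0.07).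

Now go to the top of the climb. Where does the transition state lie? The transition state comes at 44% of the stretch of the path in which the bonds change. Judged by how far the bond changes have come, the transition state is early. And how high is it? The climb comes out as a barrier in electronic energy above the complex of the two partners at B3LYP-D3(BJ)/def2-SVP in the gas phase that comes to 16.9 kcal/mol. Beside it stands a barrier in electronic energy above the complex of the two partners at ωB97M-V/def2-TZVP//B3LYP-D3(BJ)/def2-SVP in the gas phase that comes to 21.7 kcal/mol. Is there a resting place anywhere on the way? The path runs in one stage.

Now take the new bonds separately. For each of them, ask where on the stretch its change reaches the midpoint. N4-C3 is half changed at 62% of the stretch of the path in which the bonds change, and N2-C8 is half changed at 49% of that stretch.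

Keep your eye on the same two distances and the same two bond orders, further along the path. 73% into the stretch of the path in which the bonds change, the electronic energy at B3LYP-D3(BJ)/def2-SVP in the gas phase stands at 7.0 kcal/mol above the complex of the two partners; N4-C3 is 1.94 Å long (bond order 0.60), N2-C8 is 1.66 Å long (0.82).

The point at 73% of that stretch is not the path's end: its energy stands 24.8 kcal/mol above the minimum at the product end of the path. The step as a whole comes out with a -17.8 kcal/mol reaction energy in electronic energy between the minima at the two ends of the path at B3LYP-D3(BJ)/def2-SVP in the gas phase.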